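The methyl member: `C[C@H]1C[C@:6]2(C)[N:5]=[CH:1][C@H:4]1[N:8]=[N:9]2>>C[C@H]1C[C:6](C)=[N:5][CH:1]=[CH:4]1.[N:8]#[N:9]`

The acetoxy member: `CC(=O)O[C@@H]1C[C@@:6]2(C)[N:5]=[CH:1][C@@H:4]1[N:8]=[N:9]2>>CC(=O)O[C@@H]1C[C:6](C)=[N:5][CH:1]=[CH:4]1.[N:8]#[N:9]`

Read from left to right, both reactions drawn here are of one class: each is a retro-Diels-Alder loss of dinitrogen from the bridged adduct of an azine and an alkene or allene.

One group changes between the two structures: the ring carbon that bears a methyl group in the methyl member bears an acetoxy group, bonded through its oxygen, in the acetoxy member. The rest of the skeleton is the same, so one description covers both. Each reactant is a bridged bicycle with bridgeheads C6 and C4, joined by three two-atom bridges: the imine unit of N5 and C1, the azo unit of N8 and N9, and a bridge of two unlabelled carbons. C6 also carries a methyl group of its own in both members. The carbon with the varied group is bonded directly to C4, and the ring methylene beside it is bonded to C6. So the changed group sits next to a reacting atom, on a carbon whose own bonds stay intact. Two bonds break, C6-N9 and N8-C4, and no new bond appears between atoms that were unbonded. C6-N5 rises to a double bond, C4-C1 rises to a double bond, C1-N5 drops to a single bond, and N9-N8 rises to a triple bond. The products are dinitrogen, from N8 and N9, and a six-membered ring of C6, N5, C1, C4 and the two unlabelled carbons, with the varied group still in place.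

All barriers here are electronic energies from one level, B3LYP-D3(BJ)/def2-SVP; each structure is the one optimised in the gas phase, with the solvent model added by a single-point calculation; either member's barrier starts from the reactant at its lowest located minimum; no lower barrier is named where the two lie within 1.0 kcal/mol.

In the gas phase one finds a barrier of 7.5 kcal/mol for the methyl member and of 6.3 kcal/mol for the acetoxy member: the two lie 1.2 kcal/mol apart, and the acetoxy member has the lower barrier.

In a conductor-like polarizable continuum model of toluene the calculation gives 8.5 kcal/mol for the methyl member and 7.2 kcal/mol for the acetoxy member: the acetoxy member has the lower barrier, by 1.3 kcal/mol.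

The methyl member's barrier moves by +1.0 kcal/mol from the gas phase to the conductor-like model of toluene, the acetoxy member's by +0.9 kcal/mol; the acetoxy member's barrier less the methyl member's makes a gap of -1.2 kcal/mol before the change and of -1.3 kcal/mol after, a move of 0.1 kcal/mol.

For the 416 pairs counted in this class, which 385 reactions make up, a gap moves by 0.1 kcal/mol in the median where a barrier moves by 1.0 kcal/mol (sizes alone), and by 0.2 kcal/mol or less in eight pairs of ten; where the gap is called in the gas phase, in 71 pairs, the order holds in the conductor-like model of toluene in 58, turns in none and is too close to call in 13; the class's count takes in this pair too.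

For a further pair of this class, the gap in the conductor-like model of toluene is estimated as the gap in the gas phase, plus or minus 0.2 kcal/mol in eight cases of ten; a barrier by itself moves by 1.0 kcal/mol in the median, at least twice as far as a gap (0.1 kcal/mol); how true the continuum model is lies outside these numbers.

This pair's own move of the gap, 0.1 kcal/mol, lies within the 0.2 kcal/mol that covers eight cases of ten; the acetoxy member has the lower barrier in the gas phase and in the conductor-like model of toluene alike: the order holds.

How often such an estimate holds was counted on some computed cases of the class; for further cases it may hold less often.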